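The nitrile oxide `Fc1ccccc1[C:8]#[N+:6][O-:5]` has three reacting atoms in a row: the carbon C8, the nitrogen N6 and the oxygen O5. C8 bears an aryl ring, and that ring carries a fluorine on the position next to its link to C8. N6 carries the formal positive charge and O5 the formal negative charge, and O5 bears no further group. The alkyne `FC(F)(F)[C:1]#[CH:9]` offers the two ends of one triple bond: C1 bears the trifluoromethyl group, and C9 bears only a hydrogen. Each end of the dipole can meet either end of the alkyne, which gives two ways of joining the partners.

On one path, drawn as `Fc1ccccc1[C:8]#[N+:6][O-:5].FC(F)(F)[C:1]#[CH:9]>>Fc1ccccc1-[c:8]1[n:6][o:5][c:1](C(F)(F)F)[cH:9]1`, C8-C9 and O5-C1 form. The trifluoromethyl group ends up on the ring carbon beside O5, the product is `Fc1ccccc1-c1cc(C(F)(F)F)on1`, and the path goes by the name substituted carbon at oxygen. On the other path, drawn as `Fc1ccccc1[C:8]#[N+:6][O-:5].FC(F)(F)[C:1]#[CH:9]>>Fc1ccccc1-[c:8]1[n:6][o:5][cH:9][c:1]1C(F)(F)F`, C8-C1 and O5-C9 form. Here the trifluoromethyl group ends up on the ring carbon beside C8, the hydrogen of C9 stands on the ring carbon beside O5, the product is `Fc1ccccc1-[c:8]1[n:6][o:5][cH:9][c:1]1C(F)(F)F`, and the path goes by the name substituted carbon at carbon. Both drawn products hold a five-membered ring built from C8, N6, O5, C1 and C9. On both sides the triple bonds C8-N6 and C1-C9 of the reactants end up as bonds of the new ring, and only the pairing of the ends differs.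

From the structures alone, the forecaster reasoned that the trifluoromethyl group would polarize the alkyne and make C9 the electrophilic end. On electronic grounds the oxygen might then be expected to seek C9. The forecaster argued that C8 would carry the most advanced forming bond. It reasoned that bringing C8 against C1 would push the aryl ring into the trifluoromethyl group. Pairing C8 with C9 and O5 with C1 should avoid that encounter. The forecaster expected that the substituted carbon at oxygen path would have the lower barrier. It judged that polarization should help the other path only partly, and that the gap should be narrowed by the trifluoromethyl group.

What follows is electronic energy at ωB97M-V/def2-TZVP on geometries from B3LYP-D3(BJ)/def2-SVP in the gas phase, with each barrier counted from the separated molecules, wherever nothing else is named. The blind forecast that the substituted carbon at oxygen path would have the lower barrier does not hold: the barrier in electronic energy above the separated molecules at ωB97M-V/def2-TZVP//B3LYP-D3(BJ)/def2-SVP in the gas phase on the substituted carbon at oxygen path, 12.7 kcal/mol, is higher than that on the substituted carbon at carbon path, 10.5 kcal/mol. As to the size of the separation, the blind forecast of 2.0 kcal/mol for the gap by which the substituted carbon at oxygen path would lie below the other, both barriers taken in electronic energy above the separated molecules at ωB97M-V/def2-TZVP//B3LYP-D3(BJ)/def2-SVP in the gas phase, came out 4.2 kcal/mol too large.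

The substituted carbon at carbon path is favoured over the substituted carbon at oxygen path, of the paths computed: the barrier in electronic energy above the separated molecules at ωB97M-V/def2-TZVP//B3LYP-D3(BJ)/def2-SVP in the gas phase of the substituted carbon at oxygen path lies 2.2 kcal/mol above that of the substituted carbon at carbon path. For the two products, the reaction energy in electronic energy between the separate, relaxed molecules of the two sides at ωB97M-V/def2-TZVP//B3LYP-D3(BJ)/def2-SVP in the gas phase on the substituted carbon at carbon path, -88.2 kcal/mol, and that on the substituted carbon at oxygen path, -87.3 kcal/mol, are about the same.

What sets the two transition states apart? For the description of their bonding, the charges are IAO charges and the bond orders are of Wiberg's kind, in the IAO basis, at B3LYP-D3(BJ)/def2-SVP. In both of them the reacting atoms form a ring of five atoms, and the transition state is early in both paths. On overall progress, the two paths are about the same in the mean share of their change in bond order that the two forming bonds have made, the charge on C8 and the charge on O5, all at the transition state.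

How evenly do the forming bonds of each path advance? The synchronicity at the transition state of the substituted carbon at oxygen path, 0.87, is smaller than that at the transition state of the substituted carbon at carbon path, 1.00. At the transition state of the substituted carbon at carbon path, O5-C9 and C8-C1 are about equally far along.

The alkyne carbons come next. These two atoms carry -0.18 e on C9 at the transition state of the substituted carbon at oxygen path and -0.07 e on C1. The same pair of atoms carries -0.15 e on C1 at the transition state of the substituted carbon at carbon path and -0.11 e on C9.

The barrier in electronic energy above the separated molecules at B3LYP-D3(BJ)/def2-SVP in the gas phase on the substituted carbon at carbon path, 6.7 kcal/mol, is lower than that on the substituted carbon at oxygen path, 8.3 kcal/mol.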